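`Br[C:4]([CH:2]=[CH2:7])=[CH2:9].C[Si](C)(C)OC[CH:3]=[O:5]`

On the diene side a bromine sits on C4, next to the terminal carbon C9, while C2, next to the other terminal carbon C7, carries hydrogen. On the carbonyl side the aldehyde carbon C3 carries a trimethylsilyloxymethyl group. The reaction as drawn is `Br[C:4]([CH:2]=[CH2:7])=[CH2:9].C[Si](C)(C)OC[CH:3]=[O:5]>>C[Si](C)(C)OC[C@@H:3]1[CH2:7][CH:2]=[C:4](Br)[CH2:9][O:5]1`. As drawn, from left to right, this step is a hetero-Diels-Alder reaction of a diene with a heterodienophile.

Two bonds form, C7-C3 and C9-O5. C2-C4 rises to a double bond. C7-C2 drops to a single bond, C4-C9 drops to a single bond, and C3-O5 drops to a single bond. The new ring holds O5, C3, C7, C2, C4 and C9, and the bromine stays on C4. At the transition state the reacting atoms form a ring of six atoms, in the endo arrangement.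

What the step should cost can be reasoned from these structures. The forecaster judged that the bromine on C4 would do little for the diene. The forecaster thought the oxygen in the side chain would make C3 a bit more electrophilic. The forecaster reasoned that the aldehyde was still an ordinary carbonyl with no Lewis acid present. The forecaster argued that the carbonyl pi bond was strong and that the orbital gap to a neutral diene was large. The barrier should then stand above those of all-carbon cycloadditions. For the energy of the whole step, the forecaster reasoned that two pi bonds would be traded for two sigma bonds and that a ring would close. One of the new bonds would be a strong carbon-oxygen bond. The forecaster expected a solidly downhill reaction, though less so than an all-carbon cycloaddition because a carbonyl pi bond would be given up.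

What follows is electronic energy at ωB97M-V/def2-TZVP on geometries from B3LYP-D3(BJ)/def2-SVP in the gas phase, with each barrier counted from the separated molecules, wherever nothing else is named. The climb to the saddle point comes out as a barrier of 22.9 kcal/mol in electronic energy above the separated molecules at ωB97M-V/def2-TZVP//B3LYP-D3(BJ)/def2-SVP in the gas phase. The blind forecast of 30.0 kcal/mol for the barrier in electronic energy above the separated molecules at ωB97M-V/def2-TZVP//B3LYP-D3(BJ)/def2-SVP in the gas phase was 7.1 kcal/mol too high.

Zero-point energy is the vibrational energy that a molecule keeps even in its lowest vibrational state. Including it leads to a barrier of 25.2 kcal/mol in electronic energy with zero-point energy above the separated molecules at ωB97M-V/def2-TZVP//B3LYP-D3(BJ)/def2-SVP in the gas phase. The next kind of energy is enthalpy, with a barrier of 24.3 kcal/mol in enthalpy above the separated molecules at ωB97M-V/def2-TZVP//B3LYP-D3(BJ)/def2-SVP in the gas phase. The step to free energy brings a barrier of 39.4 kcal/mol in free energy (harmonic, 1 atm) above the separated molecules at ωB97M-V/def2-TZVP//B3LYP-D3(BJ)/def2-SVP in the gas phase. A different treatment of the vibrations gives a barrier of 40.1 kcal/mol in free energy (low modes after Grimme, 1 atm) above the separated molecules at ωB97M-V/def2-TZVP//B3LYP-D3(BJ)/def2-SVP in the gas phase. The standard state comes next, and the harmonic treatment has a barrier of 37.5 kcal/mol in free energy (harmonic, 1 M) above the separated molecules at ωB97M-V/def2-TZVP//B3LYP-D3(BJ)/def2-SVP in the gas phase. The other treatment has a barrier of 38.2 kcal/mol in free energy (low modes after Grimme, 1 M) above the separated molecules at ωB97M-V/def2-TZVP//B3LYP-D3(BJ)/def2-SVP in the gas phase.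

Turning to the level of theory, the barrier in electronic energy above the separated molecules in the gas phase, always with the saddle point and the minima on both sides as optimised at B3LYP-D3(BJ)/def2-SVP, comes to 16.8 kcal/mol at B3LYP-D3(BJ)/def2-SVP, 16.0 kcal/mol at B3LYP-D3(BJ)/6-31G(d), 23.0 kcal/mol at M06-2X/def2-TZVP, 23.9 kcal/mol at ωB97X-D/def2-TZVP and 22.9 kcal/mol at ωB97M-V/def2-TZVP. Taken against the level of the geometries, in electronic energy in the gas phase, the change from B3LYP-D3(BJ)/def2-SVP to B3LYP-D3(BJ)/6-31G(d)//B3LYP-D3(BJ)/def2-SVP moves the barrier, counted from the separated molecules, by 0.8 kcal/mol: the two values count as about the same. In electronic energy in the gas phase, the change from B3LYP-D3(BJ)/def2-SVP to M06-2X/def2-TZVP//B3LYP-D3(BJ)/def2-SVP raises the barrier, counted from the separated molecules, by 6.2 kcal/mol. In electronic energy in the gas phase, the change from B3LYP-D3(BJ)/def2-SVP to ωB97X-D/def2-TZVP//B3LYP-D3(BJ)/def2-SVP raises the barrier, counted from the separated molecules, by 7.1 kcal/mol.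

The step leads to `C[Si](C)(C)OC[C@@H]1CC=C(Br)CO1`. The step has a reaction energy of -30.4 kcal/mol in electronic energy between the separate, relaxed molecules of the two sides at ωB97M-V/def2-TZVP//B3LYP-D3(BJ)/def2-SVP in the gas phase. The blind forecast of -22.0 kcal/mol for the reaction energy in electronic energy between the separate, relaxed molecules of the two sides at ωB97M-V/def2-TZVP//B3LYP-D3(BJ)/def2-SVP in the gas phase was 8.4 kcal/mol too high. The path shows a reaction energy of -25.3 kcal/mol in electronic energy between the minima at the two ends of the path at ωB97M-V/def2-TZVP//B3LYP-D3(BJ)/def2-SVP in the gas phase. The same path shows a reaction energy of -23.4 kcal/mol in electronic energy between the minima at the two ends of the path at B3LYP-D3(BJ)/def2-SVP in the gas phase.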